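`C/[N:9]=[N+:5](\C)[N-:8]C(=O)CC#N.Br[C:2]#[CH:3]`

Five atoms make up the ring in which the bonds change: N9, N5 and N8 of the nitrogen chain, and C2 and C3 of the alkyne. Nothing in that ring is taken on trust here. The drawing comes first: `C/[N:9]=[N+:5](\C)[N-:8]C(=O)CC#N.Br[C:2]#[CH:3]>>C[N:9]1[N:5](C)[N:8](C(=O)CC#N)[CH:3]=[C:2]1Br`. The step drawn here, read from left to right, is a 1,3-dipolar cycloaddition of an azimine to an alkyne.

Read the left side atom by atom. N9 carries a methyl group and is drawn with a double bond to N5. N5 carries the other methyl group and the formal positive charge. N8 carries the formal negative charge and an acyl group, whose carbonyl carbon is joined through a methylene group to the cyano group. The alkyne has bromine on C2 and hydrogen on C3, and C2-C3 is drawn as a triple bond. On the right side, the ring runs N9, N5, N8, C3, C2 and back to N9, and no formal charges are drawn. Two bonds form, N9-C2 and N8-C3. N9-N5 drops to a single bond. C2-C3 is drawn as a double bond on the right side, with the bromine still on C2 and the hydrogen still on C3. A drawing says nothing about energy or about the course of the bonds.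

Heights along the path need a stated basis: what follows is electronic energy at B3LYP-D3(BJ)/def2-SVP in the gas phase wherever nothing else is named, with each barrier counted from the complex of the two partners. Bond orders need one as well: the charges are IAO charges and the bond orders are of Wiberg's kind, in the IAO basis.

Where does the transition state lie? The transition state comes at 39% of the stretch of the path in which the bonds change. The bonds to look at there are N9-C2 and N8-C3: at 39% of the stretch of the path in which the bonds change the electronic energy at B3LYP-D3(BJ)/def2-SVP in the gas phase is 13.4 kcal/mol above the complex of the two partners, with N9-C2 at 2.18 Å (bond order 0.32), N8-C3 at 2.16 Å (0.30).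

How high is that saddle point, counted properly? The calculation finds a barrier in electronic energy above the complex of the two partners at B3LYP-D3(BJ)/def2-SVP in the gas phase that comes to 13.4 kcal/mol. Right beside it stands a barrier in electronic energy above the complex of the two partners at ωB97M-V/def2-TZVP//B3LYP-D3(BJ)/def2-SVP in the gas phase that comes to 16.9 kcal/mol.

How far have the bond changes come at that point? Judged by how far the bond changes have come at the transition state, 29% on average (under 40% early, over 60% late), the transition state is early; the per cent of the stretch says where it lies on the way, which is another measure. Is N9-C2 or N8-C3 in front there? At the transition state, N8-C3 and N9-C2 are about equally far along.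

Do the two new bonds change together, or one after the other? Along the path N8-C3 and N9-C2 change together. Where does each of them pass the middle of its change? N9-C2 reaches half of its change at 56% of the stretch of the path in which the bonds change, and N8-C3 reaches half of its change at 55% of that stretch. Along the path the bonds change in one stage.

And how do N9-C2 and N8-C3 stand near the close of that stretch? At 99% of the stretch of the path in which the bonds change the electronic energy at B3LYP-D3(BJ)/def2-SVP in the gas phase is 36.2 kcal/mol below the complex of the two partners, with N9-C2 at 1.48 Å (bond order 1.04), N8-C3 at 1.52 Å (0.94). At 99% of that stretch the path is not yet at its end: the energy there lies 17.1 kcal/mol above the minimum at the product end of the path. The step as drawn has a reaction energy of -53.3 kcal/mol in electronic energy between the minima at the two ends of the path at B3LYP-D3(BJ)/def2-SVP in the gas phase.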